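In `C[C:9](=[O:2])[CH:6](C)[N:8](C)O` the carbonyl carbon C9 carries a methyl group and the oxygen O2, and its neighbour C6 carries a hydrogen, a methyl group and the nitrogen N8. N8 in turn bears a methyl group and a hydroxyl group. The second molecule, `[OH2:1]`, offers the oxygen O1 and the hydrogen H1. The product `C[C:9]([OH:2])([N:8](C)O)[CH:6](C)[OH:1]` shows where each atom ends. N8 now sits on C9, and O1 sits on C6, so the nitrogen group has moved over to the neighbouring carbon while water has been taken up across the two carbons. Read bond by bond, C9-N8 forms, C6-O1 forms and O2-H1 forms, while C6-N8 breaks and O1-H1 breaks. C9-O2 drops to a single bond, and O2 becomes a hydroxyl oxygen. At the saddle point the reacting atoms form a ring of six atoms.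

Three bonds form and two break in one step. How high is the barrier of such a step, and how does the number depend on the level at which it is evaluated? The saddle point and the minima on both sides were optimised at one level, and every other level is a single point on those structures. For the convention of the energies, the level is B3LYP-D3(BJ)/def2-SVP in the gas phase and the energies are given in electronic energy, unless something else is named; a barrier is counted from the separated molecules. The geometry's own level yields a 39.6 kcal/mol barrier in electronic energy above the separated molecules at B3LYP-D3(BJ)/def2-SVP in the gas phase.

What does the dispersion term contribute here? Leaving it out gives a 43.0 kcal/mol barrier in electronic energy above the separated molecules at B3LYP/def2-SVP//B3LYP-D3(BJ)/def2-SVP in the gas phase. Stated as a difference, at B3LYP-D3(BJ)/def2-SVP, in electronic energy, the D3(BJ) dispersion term lowers the barrier, counted from the separated molecules, by 3.4 kcal/mol.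

Next come the two levels with the other basis set. The single points at the first of them give a 49.8 kcal/mol barrier in electronic energy above the separated molecules at M06-2X/def2-TZVP//B3LYP-D3(BJ)/def2-SVP in the gas phase. As a shift, set against B3LYP-D3(BJ)/def2-SVP, M06-2X/def2-TZVP//B3LYP-D3(BJ)/def2-SVP raises the barrier, counted from the separated molecules, by 10.1 kcal/mol, both in electronic energy in the gas phase. The remaining level puts the same step at a 47.8 kcal/mol barrier in electronic energy above the separated molecules at ωB97M-V/def2-TZVP//B3LYP-D3(BJ)/def2-SVP in the gas phase. Here, set against B3LYP-D3(BJ)/def2-SVP, ωB97M-V/def2-TZVP//B3LYP-D3(BJ)/def2-SVP raises the barrier, counted from the separated molecules, by 8.2 kcal/mol, both in electronic energy in the gas phase.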